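`C[N+:2](=[CH2:3])[N-:8]C(=O)C(F)(F)F.C/[CH:4]=[CH:9]/C`

Two bonds have to be made, C3-C4 and N8-C9, while C3-N2 drops to a single bond and C4-C9 drops to a single bond: `C[N+:2](=[CH2:3])[N-:8]C(=O)C(F)(F)F.C/[CH:4]=[CH:9]/C>>C[N:2]1[CH2:3][C@H:4](C)[C@@H:9](C)[N:8]1C(=O)C(F)(F)F`.

The step drawn here, read from left to right, is a 1,3-dipolar cycloaddition of an azomethine imine to an alkene.

On the left of the drawing stands `[CH2:3]=[N+:2](C)[N-:8]C(=O)C(F)(F)F`. N2 carries a methyl group and the formal positive charge, and it is double-bonded to the methylene carbon C3 and single-bonded to N8. N8 carries the formal negative charge and an acyl group that ends in a trifluoromethyl group. Next to it stands `C/[CH:4]=[CH:9]/C`, a plain alkene with one methyl group and one hydrogen on C4 and the same on C9. The alkene alone gives no difference between C4 and C9. The other partner does, as C3 and N8 are different atoms with different groups on them.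

The product is `C[C@@H:9]1[C@@H:4](C)[CH2:3][N:2](C)[N:8]1C(=O)C(F)(F)F`, a ring of five atoms. Walk round it and you meet N2, C3, C4, C9, N8 and then N2 again. The methyl group stays on N2 and the acyl group stays on N8, and C4 and C9 end up as ring carbons that each hold one methyl group and one hydrogen. What a chemist planning this step wants to know is where the energy peaks, how high that peak stands, and how the two new bonds share out the change.

From here on, energies are given in electronic energy at B3LYP-D3(BJ)/def2-SVP in the gas phase and a barrier is counted from the complex of the two partners, unless something else is named. Also, bond orders are Wiberg bond orders in the IAO basis.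

Watch C3 with C4, and N8 with C9: 25% into the stretch of the path in which the bonds change, the electronic energy at B3LYP-D3(BJ)/def2-SVP in the gas phase stands at 11.9 kcal/mol above the complex of the two partners; C3-C4 is 2.24 Å long (bond order 0.27), N8-C9 is 2.58 Å long (0.11).

Where does the transition state lie? The transition state lies at 38% of the stretch of the path in which the bonds change.

How high is that climb? The calculation gives a barrier of 13.5 kcal/mol above the complex of the two partners, in electronic energy at B3LYP-D3(BJ)/def2-SVP in the gas phase. A second figure for the same step is a barrier of 16.9 kcal/mol above the complex of the two partners, in electronic energy at ωB97M-V/def2-TZVP//B3LYP-D3(BJ)/def2-SVP in the gas phase.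

Is this transition state early or late? Early or late is judged here by the bond orders: on average the two forming bonds have come 35% of their way at the transition state (early under 40%, late over 60%), which makes it early; the place on the way, in per cent of the stretch, is a second measure.

Do C3-C4 and N8-C9 change together or one after the other? Along the path C3-C4 changes before N8-C9.

And where on the stretch does each new bond reach its midpoint? C3-C4 is half changed at 39% of the stretch of the path in which the bonds change, and N8-C9 is half changed at 65% of that stretch. Along the path the bonds change in one stage.

Back to the same atoms, C3 with C4 and N8 with C9: 99% into the stretch of the path in which the bonds change, the electronic energy at B3LYP-D3(BJ)/def2-SVP in the gas phase stands at 17.5 kcal/mol below the complex of the two partners; C3-C4 is 1.56 Å long (bond order 0.97), N8-C9 is 1.61 Å long (0.86).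

Note that the point at 99% of that stretch is not the path's end: its energy stands 15.0 kcal/mol above the minimum at the product end of the path.

The calculation finds a -32.5 kcal/mol reaction energy between the minima at the two ends of the path, in electronic energy at B3LYP-D3(BJ)/def2-SVP in the gas phase.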